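What changes among the atoms in this step, and what barrier does the calculation give it?

Let us start from the drawing and from the groups it places at the reacting atoms: `COC(OC)[C:2]([C-:7](S(C)(=O)=O)[N+:8](C)=[CH2:5])=[O:3]>>COC(OC)[C:2]1=[C:7](S(C)(=O)=O)[N:8](C)[CH2:5][O:3]1`. The step drawn here, read from left to right, is a ring closure of an acyl azomethine ylide to a 4-oxazoline.

In the reactant, C7 bears the formal negative charge and has three partners: a methylsulfonyl group, the nitrogen N8 and the carbonyl carbon C2. N8 bears the formal positive charge; besides C7, it holds a methyl group and is double-bonded to C5, a methylene end with two hydrogens. C2 is double-bonded to O3, and its remaining partner is a carbon that has one hydrogen and two methoxy groups.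

The drawing marks one new sigma bond: C5-O3 forms, and it closes a ring of five atoms, O3, C2, C7, N8 and C5. N8-C5 drops to a single bond. C2-O3 drops to a single bond as well. C7-C2 rises to a double bond.

The product carries no formal charges. Its oxygen O3 is bonded to C2 and C5, and its methylene carbon C5 is bonded to O3 and N8. The methylsulfonyl group sits on one carbon of the ring double bond, C7, and the carbon with the two methoxy groups sits on the other, C2.

The zero of every barrier is the reactant at its lowest located minimum; nothing was optimised in a solvent model: the gas-phase geometries are kept, and the energy in such a model is computed on them as they are; one level serves throughout, B3LYP-D3(BJ)/def2-SVP, and the energies are electronic. This step's barrier stands at 7.2 kcal/mol in a conductor-like polarizable continuum model of acetonitrile and at 6.7 kcal/mol in the SMD (solvation model based on density) continuum model of acetonitrile; the shift with the change of model is -0.5 kcal/mol. In the class as counted, 55 steps, the median of the shifts is -0.5 kcal/mol, and -0.7 kcal/mol to -0.4 kcal/mol is the span of eight in ten; this step belongs to those counted and lies within that span. Where a further step of this class comes in, to get the barrier in the SMD model of acetonitrile, take 0.5 kcal/mol off the one in the conductor-like model of acetonitrile; the margin on that is 0.2 kcal/mol (so far does the span reach from its median); the margin tells how well the one model's barrier can stand in for the other's, nothing on either model's accuracy. Put to this step, the rule gives 7.2 kcal/mol less 0.5 kcal/mol, or 6.7 kcal/mol: to the tenth the barrier computed in the SMD model of acetonitrile; with nothing taken off the gap would be 0.5 kcal/mol.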